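A: The forecaster saw only the structures, the bonds that change, the level and the medium, and it saw no number of the calculation. The step in front of it is `Brc1ccc([SiH2:3][CH2:6][C:2]#[N:5])cc1>>Brc1ccc([SiH2:3][N:5]=[C:2]=[CH2:6])cc1`.

A: The step drawn here, read from left to right, is a 1,3 shift of silicon from carbon to nitrogen in alpha-silyl nitriles.

B: What can anyone read off the drawing?

A: On the left, Si3 carries the para-bromophenyl ring, two hydrogens and C6. C6 is a methylene carbon joined to C2, and C2 is the cyano carbon, triple-bonded to N5. On the right, Si3 is bonded to N5, and C6, C2 and N5 make up a cumulated chain. Si3-C6 breaks and Si3-N5 forms. As drawn, C6-C2 rises to a double bond and C2-N5 drops to a double bond.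

B: How did the forecaster get from there to a transition state?

A: The forecaster pictured silicon bridging C6 and N5 at the saddle point. The forecaster reasoned that silicon would readily expand its coordination. It thought that the nitrogen lone pair would begin to coordinate silicon with the old bond still in place.

B: And the height of the climb?

A: The forecaster argued that the bite angle at silicon and the rehybridization at C2 and N5 would cost energy.

B: Where on the path should the saddle point lie?

A: The forecaster expected the product to lie above the nitrile. It concluded that the saddle point should be late, with the new bond to nitrogen already fairly short and the old bond to carbon clearly stretched.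

B: What does the calculation say of the saddle point itself?

A: The optimised structure has a single imaginary frequency of 407i cm-1. Si3-N5 makes up 51% of the stretching of the two forming and breaking bonds in the imaginary mode, and Si3-C6 makes up 49% of the stretching of the two forming and breaking bonds in the imaginary mode.

B: Is there anything between the two ends of the path?

A: The path has a single stage.

B: Take the bond to carbon.

A: Here the calculation has an Si3-C6 distance of 1.92 Å at the reactant end of the path and an Si3-C6 distance of 2.39 Å at the transition state. The forecast of 2.30 Å for Si3-C6 proved 0.09 Å too short, which counts as a hit.

B: And the bond to nitrogen?

A: The computed structures have an Si3-N5 distance of 1.76 Å at the product end of the path and an Si3-N5 distance of 2.24 Å at the transition state. The forecast of 1.95 Å for Si3-N5 proved 0.29 Å too short.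

B: Now the energies.

A: Energies are given in electronic energy at PBE0-D3(BJ)/def2-SVP//B3LYP-D3(BJ)/def2-SVP in the gas phase and a barrier is counted from the minimum at the reactant end of the path, unless something else is named.

B: How far apart are the two ends?

A: The step carries a reaction energy of 8.8 kcal/mol at PBE0-D3(BJ)/def2-SVP//B3LYP-D3(BJ)/def2-SVP in the gas phase, in electronic energy, between the minima at the two ends of the path.

B: How high is the climb?

A: The calculation gives a barrier of 51.9 kcal/mol at PBE0-D3(BJ)/def2-SVP//B3LYP-D3(BJ)/def2-SVP in the gas phase, in electronic energy, above the minimum at the reactant end of the path. The blind forecast of 37.0 kcal/mol for the barrier in electronic energy above the minimum at the reactant end of the path at PBE0-D3(BJ)/def2-SVP//B3LYP-D3(BJ)/def2-SVP in the gas phase proved 14.9 kcal/mol too low.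

B: What do the bonds look like at the saddle point?

A: Charges are IAO charges and bond orders are Wiberg bond orders in the IAO basis, at B3LYP-D3(BJ)/def2-SVP. The saddle point shows Si3-N5 with a bond order of 0.24 at the transition state and Si3-C6 with a bond order of 0.26. Along the chain stand C6-C2 with a bond order of 1.30 and C2-N5 with a bond order of 2.35.

B: And the charges on the atoms that silicon bridges?

A: Silicon itself comes with 0.81 e on Si3 at the reactant end of the path, then 0.96 e on Si3 at the transition state. The arriving end has -0.25 e on N5 at the reactant end of the path, then -0.35 e on N5 at the transition state. The departing end has -0.55 e on C6 at the reactant end of the path, then -0.55 e on C6 at the transition state.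

B: How far has each bond travelled?

A: Si3-N5 has made 26% of its change in bond order, and Si3-C6 has made 72% of its change in bond order. The two forming and breaking bonds have made 49% of their change in bond order on average. The blind forecast that the transition state would be late does not hold: the saddle point is central.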